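In `C[N-:5][N+:3]#[C:4]C(F)(F)F.CS[C:6]#[C:8]C>>CS[c:6]1[n:5](C)[n:3][c:4](C(F)(F)F)[c:8]1C` two bonds have to be made, C4-C8 and N5-C6, and three bonds among the reacting atoms change their order: N3-N5, C4-N3 and C8-C6.

As drawn, from left to right, this step is a 1,3-dipolar cycloaddition of a nitrile imine to an alkyne.

One molecule, `C[N-:5][N+:3]#[C:4]C(F)(F)F`, is a chain of three atoms: N5, N3 and C4. N5 carries a methyl group and the negative formal charge. N3 stands between N5 and C4, carries the positive formal charge, and is tied to C4 by a triple bond. C4 carries the trifluoromethyl group as its one substituent.

The partner, `C[C:8]#[C:6]SC`, has a triple bond between C6 and C8. C6 carries a sulfur atom that bears a methyl group, and C8 carries a methyl group directly. Neither of these two carbons has a hydrogen on it.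

The two molecules pair up end to end. N5, at one end of the chain, meets C6, the carbon with sulfur on it. C4, at the other end of the chain, meets C8, the carbon with the methyl group on it. N3 takes on no new partner and stays joined to N5 and C4. At the transition state the atoms N5, N3, C4, C8 and C6 form a ring of five atoms.

The product, `CS[c:6]1[c:8](C)[c:4](C(F)(F)F)[n:3][n:5]1C`, is a pyrazole: a new five-membered ring of two neighbouring nitrogens and three carbons, closed by the new bonds C4-C8 and N5-C6. Both triple bonds of the starting molecules are gone, those atom pairs are now ring bonds, and the formal charges are gone as well. N5, C6, C8 and C4 each keep the group they came with, and N3 carries none.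

B3LYP-D3(BJ)/def2-SVP, gas phase, for energies, geometries and harmonic frequencies alike; in this class two molecules meet at the saddle point, and both barriers count from the separated molecules. Zero-point energy is what a molecule's vibrations keep at absolute zero; a barrier takes in its change from starting point to saddle point. The barrier goes from 3.7 kcal/mol in electronic energy to 4.5 kcal/mol with zero-point energy: by +0.8 kcal/mol. Four in five of 108 counted reactions of the class show a correction from +0.5 kcal/mol to +1.1 kcal/mol, median +0.8 kcal/mol. A margin of 0.3 kcal/mol around the electronic barrier plus 0.8 kcal/mol took in at least four in five of these reactions: keep it for a further reaction. Here: 3.7 kcal/mol plus 0.8 kcal/mol makes 4.5 kcal/mol, against 4.5 kcal/mol computed: 0.0 kcal/mol apart, inside the margin.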